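In `CCC(=O)[C:9](/[CH:6]=[N:3]/C)=[CH:4]/[O:7][C:1](C)=O>>CCC(=O)/[C:9](=[CH:6]/[N:3](C)[C:1](C)=O)[CH:4]=[O:7]`, the bond to be made is N3-C1 and the bond to be broken is O7-C1. The step drawn here, read from left to right, is a 1,5-shift of an acyl group from oxygen to nitrogen. The reactant is an enol acetate that also carries an imine. Its central carbon C9 bears a propanoyl group, is doubly bonded to C4 and is singly bonded to C6. C4 carries one hydrogen and the oxygen O7, and O7 bears the acetyl group through the carbonyl carbon C1, which has a methyl group and a doubly bonded oxygen. C6 carries one hydrogen and is doubly bonded to N3, which bears a methyl group. Along the chain of reacting atoms, N3-C6 drops to a single bond, C6-C9 rises to a double bond, C9-C4 drops to a single bond and C4-O7 rises to a double bond. New in the product are an aldehyde group, made up of C4 and O7 and attached to C9, and an amide nitrogen N3, which bears the methyl and acetyl groups and is attached to C6. Gas phase, electronic energies, barriers from the reactant at its lowest located minimum; the geometries come from B3LYP-D3(BJ)/def2-SVP. 11.3 kcal/mol at M06-2X/def2-TZVP, 10.4 kcal/mol at ωB97M-V/def2-TZVP: this step's barrier moves by -0.9 kcal/mol between the two. The class's own record, 146 steps computed alike: a median move of -0.9 kcal/mol, eight of ten from -1.8 kcal/mol to -0.5 kcal/mol: this step lies inside that span. What to allow for on a next step of this class computed alike: 0.9 kcal/mol around the barrier at M06-2X/def2-TZVP with the class's median added, as in eight of ten or more of these steps. With nothing added this step's barriers at M06-2X/def2-TZVP and at ωB97M-V/def2-TZVP lie 0.9 kcal/mol apart; the class's median added gives a sum of 10.4 kcal/mol, 0.0 kcal/mol away: within the allowance. This step belongs to the 146 steps counted.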